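A forecaster working blind could see the two structures, the bonds that change and the question being asked, and it could see no number of the calculation. The reaction as drawn is `C1N2C(=O)C[C@H]1[CH:7]=[C:6]([CH:9]2)OC.[CH2:5]=[CH:3]S(=O)(=O)c1ccccc1>>[C@@H]12CC(N(C1)[C@H:9]([CH2:5][CH:3]S(c1ccccc1)(=O)=O)[C:6](=[CH:7]2)OC)=O`. The drawing shows an addition of a carbon radical to an alkene bearing an acceptor group.

The drawing can be read directly. In the substrate, C9 is bonded to the ring nitrogen and to C6, and C6 carries the methoxy group and a double bond to C7. In the phenyl vinyl sulfone, C3 bears the sulfonyl group and C5 is the methylene end. One bond forms, C9-C5. The C5-C3 double bond turns into a single bond, and the product has its unpaired electron drawn on C3.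

The forecaster reasoned that the radical at C9 was allylic. It reasoned that the methoxy group made this allylic system electron-rich. The forecaster judged the alkene to be strongly electron-poor, so the polar match should be good and should lower the barrier. Against that, the allylic delocalisation would be lost on addition. The new radical at C3 was thought to be only modestly stabilised. The step should therefore be only mildly exothermic. The forecaster reasoned that the free-energy barrier should stand above the electronic one because soft modes would be lost at the transition state. A stabilised radical and a step that was not strongly downhill should give a transition state somewhat later than that of a reactive alkyl radical. From these lines the forecaster inferred one value for the barrier and one for the length of the forming C9-C5 bond.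

Turning to energies, gas-phase free energy (Grimme's treatment of low modes, at 298 K and 1 atm) is meant, measured from the partners' complex. OrbMol v2 (a neural network potential) gave geometries and energies.

For the step as drawn, the calculation returns a barrier of 15.8 kcal/mol. The blind forecast of 13.0 kcal/mol for the barrier proved 2.8 kcal/mol too low. The balance of the step is a -8.4 kcal/mol reaction energy from start to end of the path. The start is one located arrangement of the partners, in one conformer, which need not be the lowest.

The geometries are three pictures set side by side: the reactant, the transition state and the product. In the alkene, the optimised structures have C5-C3 at 1.32 Å at the reactant end, a C5-C3 distance of 1.36 Å at the saddle point and a C5-C3 distance of 1.48 Å at the end of the path. Within the ring of the substrate, the same three pictures show C6-C9 of length 1.40 Å at the start of the path, a C6-C9 distance of 1.46 Å in the transition state and a C6-C9 distance of 1.52 Å at the path's product end. Next to that bond stand a C6-C7 distance of 1.38 Å at the path's start, a C6-C7 distance of 1.35 Å in the transition structure and a C6-C7 distance of 1.34 Å at the path's end.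

There remains the new bond, which has a C9-C5 separation of 1.55 Å in the path's last minimum. The other computed figure for this bond is a C9-C5 distance of 2.19 Å at the saddle point. The forecast of 2.27 Å for C9-C5 ended up 0.08 Å too long. The potential was trained to match ωB97M-V with def2-TZVPD.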